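`C[Si](C)(C)[N:1]=[N+:4]=[N-:8].COC(=O)C[C:2]#[CH:5]`

N1-C5 and N8-C2 are the two bonds that have to be made in `C[Si](C)(C)[N:1]=[N+:4]=[N-:8].COC(=O)C[C:2]#[CH:5]>>COC(=O)C[c:2]1[n:8][n:4][n:1]([Si](C)(C)C)[cH:5]1`, and the drawing marks no bond as broken outright. N1 is the nitrogen that carries the trimethylsilyl group, N8 is the terminal nitrogen and N4 stands between them. C5 is the alkyne carbon that bears hydrogen, and C2 carries the chain that ends in the methyl ester. N1 closes onto C5 and N8 closes onto C2, which joins N1, N4, N8, C2 and C5 in a five-membered ring. N1-N4, N4-N8 and C5-C2 remain as ring bonds, and the computed order of each goes down along the path. The formal charges drawn on N4 and N8 are absent from the product.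

The step drawn here, read from left to right, is a 1,3-dipolar cycloaddition of an azide to an alkyne.

How high is the saddle point between these two ends? Is that height one number, or does it move with the kind of energy, the level of theory and the medium?

A starting convention is needed before any value can be quoted: here the level is ωB97M-V/def2-TZVP//B3LYP-D3(BJ)/def2-SVP in the gas phase, energies are told in electronic energy and a barrier is measured from the separated molecules, save where something else is named. On that footing, the calculation gives a 21.7 kcal/mol barrier at ωB97M-V/def2-TZVP//B3LYP-D3(BJ)/def2-SVP in the gas phase, in electronic energy, above the separated molecules.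

Now the kind of energy, taken one term at a time. With zero-point energy, the same saddle point stands at a 22.4 kcal/mol barrier at ωB97M-V/def2-TZVP//B3LYP-D3(BJ)/def2-SVP in the gas phase, in electronic energy with zero-point energy, above the separated molecules. Enthalpy gives a 22.1 kcal/mol barrier at ωB97M-V/def2-TZVP//B3LYP-D3(BJ)/def2-SVP in the gas phase, in enthalpy, above the separated molecules.

The free energy of activation is the difference in Gibbs free energy between the saddle point and the separated molecules at a stated temperature and standard state.

The harmonic treatment yields a 33.9 kcal/mol barrier at ωB97M-V/def2-TZVP//B3LYP-D3(BJ)/def2-SVP in the gas phase, in free energy (harmonic, 1 atm), above the separated molecules. Treating the low modes after Grimme yields a 35.6 kcal/mol barrier at ωB97M-V/def2-TZVP//B3LYP-D3(BJ)/def2-SVP in the gas phase, in free energy (low modes after Grimme, 1 atm), above the separated molecules. The choice of standard state is the next entry in the series. The harmonic treatment then comes to a 32.0 kcal/mol barrier at ωB97M-V/def2-TZVP//B3LYP-D3(BJ)/def2-SVP in the gas phase, in free energy (harmonic, 1 M), above the separated molecules, and the treatment after Grimme comes to a 33.7 kcal/mol barrier at ωB97M-V/def2-TZVP//B3LYP-D3(BJ)/def2-SVP in the gas phase, in free energy (low modes after Grimme, 1 M), above the separated molecules.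

What happens when the geometries stay fixed and the level of theory is exchanged? One set of structures, the saddle point and the minima on both sides as optimised at B3LYP-D3(BJ)/def2-SVP, gives a barrier in electronic energy above the separated molecules in the gas phase of 16.5 kcal/mol at B3LYP-D3(BJ)/def2-SVP, 24.4 kcal/mol at M06-2X/def2-TZVP, 24.1 kcal/mol at ωB97X-D/def2-TZVP and 21.7 kcal/mol at ωB97M-V/def2-TZVP. Each of two entries can also be set against the level of the geometry. Here, in electronic energy in the gas phase, the change from B3LYP-D3(BJ)/def2-SVP to M06-2X/def2-TZVP//B3LYP-D3(BJ)/def2-SVP raises the barrier, counted from the separated molecules, by 7.9 kcal/mol. Likewise, in electronic energy in the gas phase, the change from B3LYP-D3(BJ)/def2-SVP to ωB97X-D/def2-TZVP//B3LYP-D3(BJ)/def2-SVP raises the barrier, counted from the separated molecules, by 7.6 kcal/mol.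

The medium comes next, with two continuum models for each of two solvents. For the first solvent, the barrier, counted from the separated molecules, rises by 2.5 kcal/mol on the way from the gas phase into a conductor-like polarizable continuum model of acetonitrile, at B3LYP-D3(BJ)/def2-SVP, in electronic energy, and the barrier, counted from the separated molecules, rises by 1.3 kcal/mol on the way from the gas phase into the SMD (solvation model based on density) continuum model of acetonitrile, at B3LYP-D3(BJ)/def2-SVP, in electronic energy. For the second solvent, the barrier, counted from the separated molecules, rises by 1.4 kcal/mol on the way from the gas phase into a conductor-like polarizable continuum model of toluene, at B3LYP-D3(BJ)/def2-SVP, in electronic energy, and the barrier, counted from the separated molecules, moves by 0.0 kcal/mol on the way from the gas phase into the SMD (solvation model based on density) continuum model of toluene, at B3LYP-D3(BJ)/def2-SVP, in electronic energy: the two values count as about the same.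

The path ends in the ring drawn above. The step has a -63.1 kcal/mol reaction energy at B3LYP-D3(BJ)/def2-SVP in the gas phase, in electronic energy, between the minima at the two ends of the path. It also has a -65.0 kcal/mol reaction energy at ωB97M-V/def2-TZVP//B3LYP-D3(BJ)/def2-SVP in the gas phase, in electronic energy, between the minima at the two ends of the path.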